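How high is the barrier of the step `c1(ccc(cc1Cl)-c1c(C(=O)NC2CC2)sc2c1[n:7]ccn2)C.C[CH2:6][Br:2]>>c1(c2c(sc1C(=O)NC1CC1)ncc[n+:7]2[CH2:6]C)-c1ccc(C)c(Cl)c1.[Br-:2]`, given that one saddle point can carry several correct numbers?

The substrate is a fused system of a five-membered ring holding sulfur and a six-membered ring holding two nitrogens. On adjacent carbons, the five-membered ring bears an aryl group with chlorine and methyl substituents and an amide group with a cyclopropyl group on its nitrogen. N7 is one of the two nitrogens of the six-membered ring. It is bonded to a ring carbon that carries hydrogen and to a fusion carbon, and that fusion carbon is bonded to the ring carbon that carries the aryl group. In the bromoethane, C6 bears Br2, a methyl group and two hydrogens. In the product, N7 carries the ethyl group and a formal positive charge, and Br2 is a bromide anion. Between the two drawn sides, N7-C6 forms and C6-Br2 breaks.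

The change drawn is a displacement of halide from an alkyl halide by a pyridine-type nitrogen.

How high is the saddle point? In which kind of energy is its height given, and from where is it counted?

In this answer, counting starts at the isolated molecules, with gas-phase electronic energy, save where noted. Both geometries and energies were produced by a neural network potential named OrbMol v2.

This step has a barrier that comes to 30.1 kcal/mol in electronic energy above the separated molecules. A single starting conformer stands behind the barrier.

What happens to this number with another kind of energy? For the step at hand, free energy (low modes after Grimme, 1 atm and 298 K) in place of electronic energy raises the barrier from the separate molecules by 13.3 kcal/mol. In the treatment after Grimme, the entropy of each vibration lies between that of a harmonic oscillator and that of a free rotor, the softer vibrations standing closer to the rotor, while zero-point energy and enthalpy stay harmonic. The same saddle point carries a barrier that comes to 43.4 kcal/mol in free energy above the separated molecules.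

From where else can the count be made, with two partners on the reactant side? For this pair, from the partners' complex the electronic barrier is 7.4 kcal/mol higher than from the separate molecules. The step then has a barrier that comes to 37.5 kcal/mol in electronic energy above the two partners' complex. Beside it stands a barrier that comes to 37.9 kcal/mol in free energy above the two partners' complex. The potential was fitted to ωB97M-V with def2-TZVPD.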